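How does this ring pass a hydrogen through one water molecule, and how high is the climb?

Let us go slowly and start at the reactant end, with the structures as drawn. The step reads `COc1cc[nH:1][c:7](=[O:5])n1.[OH2:4]>>COc1cc[n:1][c:7]([OH:5])n1.[OH2:4]`.

Take the left side of that reaction first. The ring holds two nitrogens. N1 carries the hydrogen H1, and its neighbour C7 carries O5 through a drawn double bond. The second ring nitrogen is bonded to C7 as well, and a methoxy group is attached to the carbon next to that nitrogen. The water molecule brings O4, bonded to H4 and to a second hydrogen that keeps its bond.

Now the right side. N1 carries no hydrogen there, O5 carries the former H4, and O4 carries the former H1. The atoms N1, C7 and O5 form a chain of three, with H1 on one end of the chain on the left and H4 on the other end on the right. O4 is the one atom bonded to each of these two hydrogens, on one side or the other. Two bonds form, H1-O4 and O5-H4. Two bonds break, H1-N1 and O4-H4. C7-O5 drops to a single bond.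

The step drawn here, read from left to right, is a tautomerisation by a 1,3-proton shift over one relay molecule.

Two conventions are needed from here on. Please read every energy as electronic energy at B3LYP-D3(BJ)/ma-def2-SVP (with p functions on hydrogen) in a conductor-like polarizable continuum model of water unless the sentence names something else, and every barrier as measured from the complex of the two partners; the geometries were optimised in that medium too. Also, the bond orders are of Wiberg's kind, in the IAO basis.

Now follow the path, and look at the two hydrogens H1 and H4, with their neighbours N1, O4 and O5.

At 27% of the stretch of the path in which the bonds change the electronic energy at B3LYP-D3(BJ)/ma-def2-SVP (with p functions on hydrogen) in a conductor-like polarizable continuum model of water is 4.7 kcal/mol above the complex of the two partners, with H1-O4 at 1.62 Å (bond order 0.13), O5-H4 at 1.54 Å (0.18), H1-N1 at 1.04 Å (0.75), O4-H4 at 1.00 Å (0.70).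

Where does the transition state lie? The transition state lies at 55% of the stretch of the path in which the bonds change.

How high is it? The calculation finds a 17.0 kcal/mol barrier at B3LYP-D3(BJ)/ma-def2-SVP (with p functions on hydrogen) in a conductor-like polarizable continuum model of water, in electronic energy, above the complex of the two partners. Beside it stands an 18.0 kcal/mol barrier at ωB97M-V/def2-TZVP//B3LYP-D3(BJ)/ma-def2-SVP (with p functions on hydrogen) in a conductor-like polarizable continuum model of water, in electronic energy, above the complex of the two partners.

How far have the bonds come at that saddle point? The four forming and breaking bonds have made 54% of their change in bond order at the transition state, on average: by that measure (under 40% early, over 60% late) it is central; where it lies on the way, in per cent of the stretch, is another measure.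

Do the bonds change together or one after the other? Along the path O5-H4 and H1-O4 change together, along the path O4-H4 and H1-O4 change together, and along the path O4-H4 and H1-N1 change together.

Now return to H1-N1 and O4-H4, and to the two new bonds H1-O4 and O5-H4.

At 75% of the stretch of the path in which the bonds change the electronic energy at B3LYP-D3(BJ)/ma-def2-SVP (with p functions on hydrogen) in a conductor-like polarizable continuum model of water is 10.7 kcal/mol above the complex of the two partners, with H1-O4 at 1.02 Å (bond order 0.66), O5-H4 at 1.02 Å (0.65), H1-N1 at 1.57 Å (0.22), O4-H4 at 1.50 Å (0.21). The path goes on beyond the point at 75% of that stretch: the energy there is still 3.6 kcal/mol above the minimum at the product end of the path. The whole step comes to a 7.1 kcal/mol reaction energy at B3LYP-D3(BJ)/ma-def2-SVP (with p functions on hydrogen) in a conductor-like polarizable continuum model of water, in electronic energy, between the minima at the two ends of the path.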